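I have two reactions to read. The first reaction is `N[c:11]1[cH:16][o:13][cH:3][cH:15]1>>N[C@H:11]([CH:16]=[O:13])[C:15]#[CH:3]` and the second reaction is `C#[C:4][c:14]1[cH:12][n:8][o:1][cH:5]1>>C#[C:4][CH:5]=[C:14]=[CH:12][N:8]=[O:1]`. I take them one at a time and I read only what is drawn.

I start with the first reaction. What goes in is `N[c:11]1[cH:16][o:13][cH:3][cH:15]1`. I read it as a furan with an amino group. The drawn ring has five atoms: C11, C16, O13, C3 and C15. O13 is bonded to C16 and to C3. C11 bears the amino group. C15 bears H15. C16 and C3 bear one hydrogen each. I count the bonds to hydrogen: two on the amino nitrogen, one on C16, one on C3, one on C15. Five in all.

Now I ask what changes. H15 leaves C15 and lands on the neighbouring carbon, C11. In bonds: C15-H15 breaks and C11-H15 forms. The ring opens at its oxygen: O13-C3 breaks. Two bonds break and one bond forms. I follow the rest of the ring around. C16-O13 rises to a double bond. C11-C16 drops to a single bond. C3-C15 is drawn as a triple bond on the product side. The atoms involved are C11, H15, C15, C3, O13 and C16, and at the saddle point these reacting atoms form a ring of six atoms.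

What comes out is `N[C@H:11]([CH:16]=[O:13])[C:15]#[CH:3]`. It is one open chain. C16 and O13 now make an aldehyde group. C15 and C3 now make a terminal alkyne. C11 holds both of them, along with the amino group and the former H15. The amino group itself is untouched. The furan ring is gone. I commit to that picture.

Each barrier is counted from the minimum at the reactant end of the path; all stand at ωB97M-V/def2-TZVP on geometries from B3LYP-D3(BJ)/def2-SVP in the gas phase. Zero-point and thermal terms come from a frequency calculation at B3LYP-D3(BJ)/def2-SVP, at 298.15 K. From electronic energy to free energy, the first reaction's barrier in kcal/mol reads 89.5 (electronic energy), 86.0 (zero-point energy added), 86.0 (enthalpy), 85.8 (free energy, harmonic, 1 atm), 85.9 (free energy, low modes after Grimme, 1 M).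

Now I turn to the second reaction. What goes in is `C#[C:4][c:14]1[cH:12][n:8][o:1][cH:5]1`. I read it as an isoxazole with an ethynyl group. The drawn ring again has five atoms: C14, C12, N8, O1 and C5. O1 and N8 are bonded to each other. C14 bears the ethynyl group, attached through C4. C12 and C5 bear one hydrogen each. The far end of the ethynyl group bears one as well. I count three bonds to hydrogen.

Again I ask what changes. The ethynyl group walks from C14 to the neighbouring ring carbon, C5. In bonds: C4-C14 breaks and C4-C5 forms. The ring opens at its oxygen: C5-O1 breaks. Again two bonds break and one bond forms. I follow the ring around. C14-C5 rises to a double bond. C14-C12 rises to a double bond. N8-C12 drops to a single bond. O1-N8 rises to a double bond. Every hydrogen stays on the carbon that held it.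

What comes out is `C#[C:4][CH:5]=[C:14]=[CH:12][N:8]=[O:1]`. It is one open chain. C5, C14 and C12 now make an allene, with two double bonds meeting at C14. N8 and O1 now make a nitroso group, attached at C12. The ethynyl group is on C5, with its triple bond drawn the same on both sides of the arrow. I commit to that picture too.

From electronic energy to free energy, the second reaction's barrier in kcal/mol reads 88.5 (electronic energy), 86.1 (zero-point energy added), 86.1 (enthalpy), 86.3 (free energy, harmonic, 1 atm), 86.3 (free energy, low modes after Grimme, 1 M). A move of the standard state from 1 atm to 1 M changes neither free-energy barrier: one species goes in and one saddle point comes out in each reaction. Apart from the standard state, the last step moves the first reaction's barrier by about 0.0 and the second's by about 0.0 kcal/mol: the low modes' treatment after Grimme.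

Now I put the two side by side, from the drawings. I look for what is alike. Each starting molecule is a ring of five atoms with one oxygen in it. Each ring opens at a bond between that oxygen and a carbon. In each, something hops from one ring carbon to the ring carbon beside it. In each, the oxygen ends up doubly bonded to the ring neighbour it kept. Then I look for what is different. One ring holds carbon and oxygen alone, and its nitrogen hangs outside. The other ring holds its nitrogen inside, next to the oxygen. One product has an aldehyde, the other a nitroso group. One reaction makes its alkyne, the other carries its alkyne along and makes an allene. And the thing that hops is a hydrogen in one case and a carbon group in the other.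

My two lists of changing bonds say it plainly: in the first reaction a hydrogen is among the atoms whose bonds form or break, in the second reaction none is; both start from one molecule and end as one. With a hydrogen on the move in the aminofuran and a carbon group on the move in the isoxazole, adding zero-point energy moves the first reaction's barrier by -3.5 and the second reaction's by -2.4 kcal/mol: the first reaction's step is the lower by 1.1 kcal/mol. I counted five bonds to hydrogen in the aminofuran and three in the ethynylisoxazole, and the first reaction has five modes above 2,500 cm-1 in the reactant and four at the saddle point; the second has three and three; in both the first count equals the number of bonds to hydrogen atoms; the first reaction has one such mode fewer at its saddle point and one bond to hydrogen that breaks, C15-H15; the second reaction has none fewer and none that breaks. For the stretches of those bonds to hydrogen and for the remainder of each molecule, the calculation finds that the first reaction's zero-point step has -4.8 from the modes above 2,500 cm-1 and +1.3 kcal/mol from all other modes together, the second's -0.2 and -2.2 kcal/mol: the part of the modes above 2,500 cm-1 is the lower in the first reaction, by 4.6 kcal/mol. In my pair, one hydrogen hop and one ethynyl hop, the zero-point step is the lower where a hydrogen is among the atoms whose bonds form or break, as in 79 of 100 pairs of this kind. The modes above 2,500 cm-1 are the stretches of the bonds to hydrogen; in the first reaction the hydrogen whose bond breaks has no such stretch at the saddle point, and that stretch's zero-point energy comes off the barrier. The aminofuran opening carries its hydrogen from one ring carbon to the one beside it, and among the 830 reactions from one molecule, where a hydrogen goes from carbon to carbon, the zero-point step has a median of -3.7 and its first and last tenth at -5.2 and -2.7 kcal/mol: the first reaction's, -3.5 kcal/mol, lies between these two tenths. Turning to the isoxazole opening, where the ethynyl carbon does the travelling, the second reaction's zero-point step, -2.4 kcal/mol, lies between the first and the last tenth of the 5,257 reactions from one molecule with no hydrogen among the atoms whose bonds form or break: median -1.9, first and last tenth -3.3 and -0.8 kcal/mol. Finally, for the furan that becomes an alkynyl aldehyde and the isoxazole that becomes a nitroso allene, in electronic energy and in free energy (low modes after Grimme, 1 M) alike the two barriers lie within 1.0 kcal/mol of each other.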